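`C[C:4](C)=[CH2:5].FC(F)(F)[C:8](=[O:2])[O:6][OH:3]>>C[C:4]1(C)[CH2:5][O:3]1.FC(F)(F)[C:8]([OH:2])=[O:6]`

`C[C:4]([N+](=O)[O-])=[CH2:5].FC(F)(F)[C:8](=[O:2])[O:6][OH:3]>>C[C@:4]1([N+](=O)[O-])[CH2:5][O:3]1.FC(F)(F)[C:8]([OH:2])=[O:6]`

Each of the two reactions drawn here, read from left to right, is an epoxidation of an alkene by a peracid (the Prilezhaev reaction).

The single change between the two structures lies on C4: in the methyl member this alkene carbon carries two methyl groups, and in the nitro member it carries one methyl group and one nitro group. The nitrogen of the nitro group is bonded directly to C4, an atom of the alkene double bond and one that gains a bond in the reaction. C5 is the terminal methylene carbon in both members. The oxidant is trifluoroperacetic acid in both: C8 bears a trifluoromethyl group, the carbonyl oxygen O2 and the peroxy oxygen O6, which is bonded to O3, and O3 carries H3. The bond changes are identical for the two members. C5-O3, C4-O3 and H3-O2 form, while O3-O6 and O3-H3 break. C5-C4 drops to a single bond, O6-C8 rises to a double bond and C8-O2 drops to a single bond. Each reaction gives an epoxide, a three-membered ring of two carbons and one oxygen. One ring carbon bears two methyl groups in the methyl member's epoxide, and one methyl group and the nitro group in the nitro member's. The other product of both is trifluoroacetic acid.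

No lower barrier is named where the two lie within 1.0 kcal/mol; the energies in both media rest on the geometries optimised in the gas phase; either member's barrier starts from the separated molecules; all barriers here are electronic energies from one level, B3LYP-D3(BJ)/def2-SVP. The methyl member comes to a barrier of 4.7 kcal/mol in the gas phase, the nitro member to one of 12.6 kcal/mol; the methyl member's is the lower by 7.9 kcal/mol. In a conductor-like polarizable continuum model of acetonitrile the calculation gives 2.1 kcal/mol for the methyl member and 10.3 kcal/mol for the nitro member: the two lie 8.2 kcal/mol apart, and the methyl member has the lower barrier. The methyl member's barrier moves by -2.6 kcal/mol from the gas phase to the conductor-like model of acetonitrile, the nitro member's by -2.3 kcal/mol; the gap, the nitro member's barrier less the methyl member's, goes from +7.9 kcal/mol to +8.2 kcal/mol: a move of 0.3 kcal/mol. For the 539 pairs counted in this class, which 397 reactions make up, 1.7 kcal/mol is the median size of a barrier's move and 0.5 kcal/mol that of a gap's; eight of ten gaps move by 1.3 kcal/mol or less; where the gap is called in the gas phase, in 380 pairs, the order holds in the conductor-like model of acetonitrile in 320, turns in 3 and is too close to call in 57; the count holds this pair too. Where a further pair of the class comes in, the gap in the gas phase carries over to the conductor-like model of acetonitrile as it is, within 1.3 kcal/mol in eight cases of ten; a barrier by itself moves by 1.7 kcal/mol in the median, at least twice as far as a gap (0.5 kcal/mol); none of these numbers says how accurate the continuum model is. Here the gap moves by 0.3 kcal/mol and so lies within the 1.3 kcal/mol that eight of ten keep; and the order stands: the lower barrier is the methyl member's in the gas phase and in the conductor-like model of acetonitrile.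

How often such an estimate holds was counted on some computed cases of the class; for further cases it may hold less often.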